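`FC(F)[c:7]1[c:9]([O:4][CH2:6][CH:5]=[CH2:11])[cH:2]c[cH:3][cH:10]1`

A: Two bonds carry this step. C7-C11 forms, and O4-C6 breaks. The reactant is `[CH2:11]=[CH:5][CH2:6][O:4][c:9]1[cH:2]c[cH:3][cH:10][c:7]1C(F)F`, an allyl ether of a benzene ring in which C7, the ring carbon next to C9, holds the difluoromethyl group.

B: Then the allyl chain turns round: it leaves O4 at C6 and arrives on C7 through C11. What happens between those ends?

A: In the drawn structures C6-C5 rises to a double bond and C5-C11 drops to a single bond. C9-O4 rises to a double bond, giving the ketone of `C=CC[C@]1(C(F)F)C=CC=CC1=O`.

B: C7 keeps its difluoromethyl group and takes the allyl group as well, so it ends with four single bonds to carbon. What of the ring?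

A: The drawn product has a six-membered carbon ring with two double bonds and the ketone carbon C9. At the saddle point, six of the labelled atoms form a ring, O4, C6, C5, C11, C7 and C9, in a boat shape. C3-C10 is a changing bond outside it.

B: Where was that saddle point located?

A: The geometries of the saddle point and of the minima on both sides were optimised at B3LYP-D3(BJ)/def2-SVP in the gas phase. Every other level is a single point on those geometries.

B: Then state the convention.

A: Here barriers are counted from the reactant at its lowest located minimum; unless something else is named they are given in electronic energy, in the gas phase, at B3LYP-D3(BJ)/def2-SVP.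

B: How high is the barrier at the geometry's own level, and what does the step cost from one side to the other?

A: The calculation finds a 37.8 kcal/mol barrier in electronic energy above the reactant at its lowest located minimum at B3LYP-D3(BJ)/def2-SVP in the gas phase. Between the two sides there is a reaction energy of 11.1 kcal/mol in electronic energy between the separate, relaxed molecules of the two sides at B3LYP-D3(BJ)/def2-SVP in the gas phase.

B: Keep the functional and change the basis set. What then?

A: The single points yield a 35.6 kcal/mol barrier in electronic energy above the reactant at its lowest located minimum at B3LYP-D3(BJ)/def2-TZVP//B3LYP-D3(BJ)/def2-SVP in the gas phase. As for the shift, set against B3LYP-D3(BJ)/def2-SVP, B3LYP-D3(BJ)/def2-TZVP//B3LYP-D3(BJ)/def2-SVP lowers the barrier, counted from the reactant at its lowest located minimum, by 2.2 kcal/mol, both in electronic energy in the gas phase. The two sides are separated by a reaction energy of 10.2 kcal/mol in electronic energy between the separate, relaxed molecules of the two sides at B3LYP-D3(BJ)/def2-TZVP//B3LYP-D3(BJ)/def2-SVP in the gas phase.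

B: And with the other functional in the original basis set?

A: For the two sides, that computation has a reaction energy of 10.9 kcal/mol in electronic energy between the separate, relaxed molecules of the two sides at PBE0-D3(BJ)/def2-SVP//B3LYP-D3(BJ)/def2-SVP in the gas phase. For the saddle point it has a 42.0 kcal/mol barrier in electronic energy above the reactant at its lowest located minimum at PBE0-D3(BJ)/def2-SVP//B3LYP-D3(BJ)/def2-SVP in the gas phase.

B: Which way is that shift, and by how much?

A: Set against B3LYP-D3(BJ)/def2-SVP, PBE0-D3(BJ)/def2-SVP//B3LYP-D3(BJ)/def2-SVP raises the barrier, counted from the reactant at its lowest located minimum, by 4.2 kcal/mol, both in electronic energy in the gas phase.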